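I start at the reactant end, with every bond as drawn. One partner is `COC(=O)[N-:6][N+:8](C)=[CH2:1]`. The other is `CO[CH:7]=[CH2:5]`. I read the atoms off one at a time.

In the molecule with the two nitrogen atoms, C1 is a terminal methylene carbon. It is drawn with a double bond to N8. N8 has a formal positive charge and a methyl group. N8 is also bonded to N6. N6 has a formal negative charge and holds the methyl ester carbonyl. That gives me a chain of three atoms, C1, N8, N6, with both charges written inside it.

In the other molecule, C5 is the terminal methylene carbon. C7 is its neighbour and holds the methoxy group. The two are drawn with a double bond.

Now the product, `COC(=O)[N:6]1[N:8](C)[CH2:1][C@@H:7](OC)[CH2:5]1`. I trace its ring: N6, N8, C1, C7, C5, and back to N6. The ring as drawn has five members. Two links in it are absent from the reactants. C1-C7 forms. N6-C5 forms. Two old links change as well. C1-N8 drops to a single bond. C7-C5 drops to a single bond. The formal charges on N8 and N6 are gone in the product. The methoxy group ends up on C7, next to C1. The shape of the transition state in the calculation is endo.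

That fixes what changes. It leaves my questions open. How does the path run? Where on it does the transition state lie? How far has each of the two new bonds come there? How high is the barrier?

I need conventions for what comes next. For bonding, bond orders are Wiberg bond orders in the IAO basis. For the energies, energies are given in electronic energy at B3LYP-D3(BJ)/def2-SVP in the gas phase, unless something else is named, and a barrier is counted from the complex of the two partners.

I take the question on the run of the path now, and the path runs in one stage.

Now I walk the path. I begin where the stretch of bond changes opens. There I look at the two gaps, C1 to C7 and N6 to C5, and at the energy. In the calculation, 1% into the stretch of the path in which the bonds change, the electronic energy at B3LYP-D3(BJ)/def2-SVP in the gas phase stands at 3.9 kcal/mol above the complex of the two partners; C1-C7 is 2.84 Å long (bond order 0.05), N6-C5 is 2.62 Å long (0.06).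

I commit to that as my starting picture. Next I go to the top of the profile. I keep my eyes on the same two gaps and the same two bond orders. On the computed path, 45% into that stretch the energy stands at 11.0 kcal/mol; C1-C7 is 2.26 Å long (bond order 0.34), N6-C5 is 2.21 Å long (0.31).

Is that point the saddle? Yes: the transition state comes at 45% of the stretch of the path in which the bonds change. How does that place read in terms of bond change? By the bond orders, judged by how far the bond changes have come, the transition state is early.

Which of the two new bonds has come further at the top? For this pair, C1-C7 and N6-C5 are about equally far along at the transition state.

Only the height is left. For the path itself the calculation gives a barrier of 11.0 kcal/mol in electronic energy above the complex of the two partners at B3LYP-D3(BJ)/def2-SVP in the gas phase. On the same geometry, the second level yields a barrier of 15.3 kcal/mol in electronic energy above the complex of the two partners at ωB97M-V/def2-TZVP//B3LYP-D3(BJ)/def2-SVP in the gas phase.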